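`Br[c:5]1[cH:4][cH:3]o[cH:2]1.CNC(=O)[CH:1]=[CH2:7]>>CNC(=O)[C@@H:1]1[C@H:2]2O[C@H:3]([CH:4]=[C:5]2Br)[CH2:7]1`

`Br[c:5]1[cH:4][cH:3]o[cH:2]1.O=C[CH:1]=[CH2:7]>>O=C[C@H:1]1[C@@H:2]2O[C@@H:3]([CH:4]=[C:5]2Br)[CH2:7]1`

Taken from left to right as drawn, the one reaction is a Diels-Alder reaction and so is the other.

The one change between the two reactions is the group on C1: the methylcarbamoyl member carries a methylcarbamoyl group there, the formyl member a formyl group. The left-hand side of each reaction holds two molecules: a furan ring with bromine on C5 and its oxygen joined to C2 and C3, and an alkene with a methylene end at C7 and the changed group on C1. The right-hand side holds one molecule, a six-membered carbon ring running through C1, C2, C5, C4, C3 and C7, with the oxygen spanning C2 and C3. Two bonds are new there: C3-C7 forms and C2-C1 forms. C3-C4, C5-C2 and C7-C1 each drops to a single bond, and C4-C5 rises to a double bond. No connection between atoms of the left-hand side is gone. In both members the group stands directly on C1, an atom whose bonds change: on the left-hand side C1 is an alkene carbon, and on the right-hand side a ring carbon next to C2 and C7. The group's carbonyl carbon is the atom joined to C1, and it bears a hydrogen in the formyl member and a methylamino unit in the methylcarbamoyl member.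

Reactants and products keep the structures optimised at B3LYP-D3(BJ)/def2-SVP, at whichever level their energy is computed; both reaction energies are defined alike: the difference between the separate, relaxed molecules of the two sides, with the left-hand side subtracted; neither the kind of energy nor the medium changes: each number is an electronic reaction energy in the gas phase; lower means more negative or less positive, and a lower member is named only where the two differ by more than 1.0 kcal/mol.

At B3LYP-D3(BJ)/def2-SVP the methylcarbamoyl member shows a reaction energy of -13.7 kcal/mol, the formyl member one of -10.8 kcal/mol, so that the methylcarbamoyl member lies 2.9 kcal/mol lower.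

At B3LYP-D3(BJ)/def2-TZVP the reaction energy of the methylcarbamoyl member is -8.7 kcal/mol and that of the formyl member -5.9 kcal/mol; the two differ by 2.8 kcal/mol, with the methylcarbamoyl member the lower.

The difference, the formyl member's reaction energy less the methylcarbamoyl member's, is what a formal exchange would cost or give: the formyl member's reaction forwards together with the methylcarbamoyl member's backwards.

The methylcarbamoyl member's reaction energy shifts by +5.0 kcal/mol between B3LYP-D3(BJ)/def2-SVP and B3LYP-D3(BJ)/def2-TZVP; the formyl member's shifts by +4.9 kcal/mol; the difference was +2.9 kcal/mol and becomes +2.8 kcal/mol: a change of 0.1 kcal/mol.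

The count for this class covers 3,580 pairs built from 3,825 reactions: a pair's difference changes by a median of 0.4 kcal/mol, against 7.7 kcal/mol for a reaction energy alone, both as sizes; in eight pairs out of ten the change is 0.9 kcal/mol or less; for the 2,304 pairs that can be ranked at B3LYP-D3(BJ)/def2-SVP, the ranking at B3LYP-D3(BJ)/def2-TZVP is the same in 2,049, reversed in 27 and too close to call in 228; that count includes this pair.

For one more pair from the class, carry the difference at B3LYP-D3(BJ)/def2-SVP over unchanged; eight times out of ten the difference at B3LYP-D3(BJ)/def2-TZVP lies within 0.9 kcal/mol of that; in 2,049 of the 2,304 ranked pairs the lower member stays the same; for a single reaction energy the median shift is 7.7 kcal/mol, two times the difference's 0.4 kcal/mol or more; the counts compare one setting with the other and give no verdict on either level.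

For this pair the rule is off by 0.1 kcal/mol, a miss within the 0.9 kcal/mol that covers eight pairs in ten; and the methylcarbamoyl member keeps the lower reaction energy from B3LYP-D3(BJ)/def2-SVP to B3LYP-D3(BJ)/def2-TZVP.

How often such an estimate holds was counted on some computed cases of the class; for further cases it may hold less often.

B3LYP-D3(BJ)/def2-TZVP puts the reaction energies too high: on the same geometries ωB97M-V/def2-TZVP gives -17.2 kcal/mol for the methylcarbamoyl member and -14.6 kcal/mol for the formyl member.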